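`NC(=O)[C:5](CCC/[CH:8]=[CH:6]/[CH:3]=[CH2:9])=[CH2:4]`

Start with the drawing, as you always should. C5 carries a carboxamide group and a chain of three methylene groups, and its double-bond partner C4 is a bare methylene end. That chain runs on to C8, which opens the four-carbon unit C8, C6, C3, C9, and C9 is a methylene end too. Here is the step: `NC(=O)[C:5](CCC/[CH:8]=[CH:6]/[CH:3]=[CH2:9])=[CH2:4]>>NC(=O)[C@:5]12CCC[C@H:8]1[CH:6]=[CH:3][CH2:9][CH2:4]2`. The step drawn here, read from left to right, is an intramolecular Diels-Alder reaction.

Which bonds must change? C9-C4 forms and C8-C5 forms. C3-C6 rises to a double bond, while C9-C3, C6-C8 and C4-C5 each drop to a single bond. The product holds a five-membered ring fused to a six-membered ring. The transition state on this path is cis, and the carbonyl group on C5 is s-cis.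

What would you forecast from these structures alone? The forecaster reasoned that the carboxamide should activate the alkene. It reasoned that the tether should let the diene reach its reactive shape at no serious cost. The forecaster expected the barrier to sit below that of a comparable intermolecular reaction because the tether would prepay the entropic cost. It expected the quaternary carbon and the twisting of the diene to push the barrier up again. The forecaster reasoned that turning two pi bonds into two sigma bonds should be strongly exothermic. It expected the ring skeleton and the lost amide conjugation to take some of that back.

So how high is the barrier? Settle the terms first: the level is ωB97M-V/def2-TZVP//B3LYP-D3(BJ)/def2-SVP in the gas phase, the energies are given in electronic energy and a barrier is counted from the reactant at its lowest located minimum, unless something else is named. You begin with the bare electronic energy, where the calculation arrives at a barrier of 25.9 kcal/mol at ωB97M-V/def2-TZVP//B3LYP-D3(BJ)/def2-SVP in the gas phase, in electronic energy, above the reactant at its lowest located minimum. The blind forecast of 23.0 kcal/mol for the barrier in electronic energy above the reactant at its lowest located minimum at ωB97M-V/def2-TZVP//B3LYP-D3(BJ)/def2-SVP in the gas phase was 2.9 kcal/mol too low.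

Now go from one kind of energy to the next. Bring in zero-point energy and you have a barrier of 26.6 kcal/mol at ωB97M-V/def2-TZVP//B3LYP-D3(BJ)/def2-SVP in the gas phase, in electronic energy with zero-point energy, above the reactant at its lowest located minimum. Enthalpy comes to a barrier of 25.3 kcal/mol at ωB97M-V/def2-TZVP//B3LYP-D3(BJ)/def2-SVP in the gas phase, in enthalpy, above the reactant at its lowest located minimum. For the harmonic free energy you find a barrier of 29.6 kcal/mol at ωB97M-V/def2-TZVP//B3LYP-D3(BJ)/def2-SVP in the gas phase, in free energy (harmonic, 1 atm), above the reactant at its lowest located minimum.

The treatment of low modes after Grimme places each vibration's entropy between that of a harmonic oscillator and that of a free rotor, the softer the vibration the closer to the rotor, and it keeps zero-point energy and enthalpy harmonic. With that treatment you reach a barrier of 28.6 kcal/mol at ωB97M-V/def2-TZVP//B3LYP-D3(BJ)/def2-SVP in the gas phase, in free energy (low modes after Grimme, 1 atm), above the reactant at its lowest located minimum. Now take the other standard state: the harmonic value is a barrier of 29.6 kcal/mol at ωB97M-V/def2-TZVP//B3LYP-D3(BJ)/def2-SVP in the gas phase, in free energy (harmonic, 1 M), above the reactant at its lowest located minimum, and the Grimme value is a barrier of 28.6 kcal/mol at ωB97M-V/def2-TZVP//B3LYP-D3(BJ)/def2-SVP in the gas phase, in free energy (low modes after Grimme, 1 M), above the reactant at its lowest located minimum.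

From where do you count? Every barrier so far starts at the reactant's lowest minimum. The minimum at the reactant end of the path is a starting point of its own. That zero gives a barrier of 22.3 kcal/mol at ωB97M-V/def2-TZVP//B3LYP-D3(BJ)/def2-SVP in the gas phase, in electronic energy, above the minimum at the reactant end of the path.

And where does the step lead? The step ends at a reaction energy of -36.2 kcal/mol at ωB97M-V/def2-TZVP//B3LYP-D3(BJ)/def2-SVP in the gas phase, in electronic energy, between the reactant and the product, each at its lowest located minimum. The blind forecast of -36.0 kcal/mol for the reaction energy in electronic energy between the reactant and the product, each at its lowest located minimum at ωB97M-V/def2-TZVP//B3LYP-D3(BJ)/def2-SVP in the gas phase was 0.2 kcal/mol too high, which counts as a hit. The path itself spans a reaction energy of -39.8 kcal/mol at ωB97M-V/def2-TZVP//B3LYP-D3(BJ)/def2-SVP in the gas phase, in electronic energy, between the minima at the two ends of the path. The same path shows a reaction energy of -35.3 kcal/mol at B3LYP-D3(BJ)/def2-SVP in the gas phase, in electronic energy, between the minima at the two ends of the path.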